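The forecaster could see the two drawn molecules, the list of bonds that change, the level of theory and the medium; it saw none of the computed energies, lengths or bond orders. The structures are these: partner A is `[CH2:3]=[N+:2]([O-:4])C1CC1`, which bears N2, C3 and O4, and partner B is `[CH2:1]=[C:5](C)[N+](=O)[O-]`, which bears C1 and C5. In partner A the nitrogen N2 bears a cyclopropyl group, a formal positive charge and a double bond to the methylene carbon C3, while O4 bears the formal negative charge. In partner B the methylene carbon C1 is doubly bonded to C5, and C5 bears a methyl group and a nitro group. In the product, `C[C@@:5]1([N+](=O)[O-])[CH2:1][O:4][N:2](C2CC2)[CH2:3]1`, the new bond C3-C5 and the new bond O4-C1 close a ring of five atoms, and C5 is left with four non-hydrogen neighbours.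

From these structures the forecaster reasoned that both bonds would be made in one act. The forecaster thought that the nitro group would draw electron density out of the double bond and place the vacant orbital mainly on the methylene end. It reasoned that the oxygen end of the other molecule would be the more nucleophilic one, so the oxygen-carbon contact should be the tighter of the two at the saddle point. The forecaster argued that the methyl and nitro groups on the other alkene carbon would keep the carbon-carbon contact long. The ring was expected to be only partly closed and the alkene still largely flat, so the forecaster judged that the saddle point would be central. For the barrier, the forecaster assumed that the nitro group would keep the electronic part small, but that joining two molecules would carry a heavy entropic cost under the harmonic treatment.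

The optimised saddle point, a ring of five reacting atoms in the endo arrangement, has a C3-C5 distance of 2.19 Å at the transition state. The forecast of 2.35 Å for C3-C5 is 0.16 Å longer than the calculated value. The other contact appears as an O4-C1 distance of 1.92 Å. For this oxygen-carbon contact, the forecast of 2.10 Å for O4-C1 is 0.18 Å longer than the calculated value. How far the bonding has come is a matter of bond orders, for which a convention is needed: the bond orders are of Wiberg's kind, in the IAO basis and the charges are IAO charges, at B3LYP-D3(BJ)/def2-SVP. By that count C3-C5 has made 37% of its change in bond order at the transition state, and O4-C1 has made 48% of its change in bond order. Across both, on average the two forming bonds stand at 42% of their change in bond order. On the place of the saddle point along the path: the blind forecast that the transition state would be central holds: the saddle point is central. The energies remain, and their convention comes with them: energies are given in free energy (harmonic, 1 atm) at ωB97M-V/def2-TZVP//B3LYP-D3(BJ)/def2-SVP in the gas phase, unless something else is named, and a barrier is counted from the separated molecules. The fragment analysis comes in electronic energy: the 14.2 kcal/mol of electronic energy to distort partner A, the 13.1 kcal/mol of electronic energy to distort partner B and the electronic interaction energy of -24.3 kcal/mol between them add up to the barrier of 3.0 kcal/mol in electronic energy above the separated molecules at B3LYP-D3(BJ)/def2-SVP in the gas phase. In free energy the calculation finds a barrier in free energy (harmonic, 1 atm) above the separated molecules at ωB97M-V/def2-TZVP//B3LYP-D3(BJ)/def2-SVP in the gas phase that comes to 22.9 kcal/mol. The blind forecast of 26.0 kcal/mol for the barrier in free energy (harmonic, 1 atm) above the separated molecules at ωB97M-V/def2-TZVP//B3LYP-D3(BJ)/def2-SVP in the gas phase lies 3.1 kcal/mol over the calculated value.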